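Which groups sit at the reacting atoms? The drawing of the step answers that: `c1coc(C[C:1]#[CH:8])n1.C[S:9][OH:2]>>C[S@@:9]([C:1](Cc1ncco1)=[CH2:8])=[O:2]`.

The step drawn here, read from left to right, is a syn addition of a sulfenic acid to an alkyne over five centres, giving the vinyl sulfoxide.

What does each molecule bring? The alkyne `[CH:8]#[C:1]Cc1ncco1` is terminal: C8 carries one hydrogen, and C1 carries a methylene group. That methylene group links C1 to a five-membered ring, at the ring carbon between the ring oxygen and the ring nitrogen. The sulfenic acid `C[S:9][OH:2]` has a methyl group on S9, and S9 is bonded to O2, which carries H2.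

Which bonds change? Two bonds form and one breaks. C1-S9 forms, joining the sulfur to the alkyne carbon that bears the methylene group. C8-H2 forms and O2-H2 breaks, taking the hydrogen of the acid from oxygen to the terminal carbon. C8-C1 is drawn as a triple bond on the left and as a double bond on the right.

What is new in `[CH2:8]=[C:1](Cc1ncco1)[S@:9](C)=[O:2]`? C1 now bears S9, and C8 is a methylene end with two hydrogens. O2 carries no hydrogen and is drawn with a double bond to S9.

Gas phase, electronic energies, barriers from the separated molecules; the geometries come from B3LYP-D3(BJ)/def2-SVP. This step's barrier is 10.6 kcal/mol at M06-2X/def2-TZVP and 10.2 kcal/mol at ωB97M-V/def2-TZVP: it moves by -0.4 kcal/mol. The moves of 338 steps computed alike in its class have the median -0.6 kcal/mol; eight of ten of those steps lie between -1.1 kcal/mol and -0.3 kcal/mol: this step lies inside that span. The barrier at ωB97M-V/def2-TZVP of a next step computed alike is estimated by its barrier at M06-2X/def2-TZVP with the class's median added, give or take 0.5 kcal/mol: it held in eight of ten or more of these steps. With no median added, this step's two barriers, 10.6 kcal/mol and 10.2 kcal/mol, are 0.4 kcal/mol apart; with the median added the sum reads 10.0 kcal/mol and misses by 0.2 kcal/mol: within the allowance. This step is one of the 338 steps counted.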